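`COC(=O)C[C:5]#[N+:8][S-:3].CS[CH:7]=[CH2:1]>>COC(=O)C[C:5]1=[N:8][S:3][CH2:1][C@@H:7]1SC`

`Fc1ccccc1[C:5]#[N+:8][S-:3].CS[CH:7]=[CH2:1]>>CS[C@@H:7]1[C:5](c2ccccc2F)=[N:8][S:3][CH2:1]1`

Each of the two reactions drawn here, read from left to right, is a 1,3-dipolar cycloaddition of a nitrile sulfide to an alkene.

In both reactions the alkene partner is the same molecule: a methylsulfanyl group stands on C7, and C7 is doubly bonded to the terminal methylene carbon C1. The reacting chain of the nitrile sulfide is also shared, with C5 triply bonded to N8, a formal positive charge on N8 and a formal negative charge on S3. Two bonds form in each reaction: C5-C7 joins the carbon end of the chain to the sulfur-bearing alkene carbon, and S3-C1 joins the sulfur end to the methylene carbon. C5-N8 is drawn triple on the left and double on the right; C7-C1 is drawn double on the left and single on the right. The one group that is changed stands directly on C5, an atom that gains a bond. In the (methoxycarbonyl)methyl member it is a methylene carrying a methyl ester; in the 2-fluorophenyl member it is a benzene ring with fluorine ortho to the point of attachment. Each product is a five-membered ring of three carbons, one nitrogen and one sulfur, with the sulfur and nitrogen bonded to each other. The changed group stays on C5, now doubly bonded to N8, and the methylsulfanyl group stays on C7.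

The two barriers have one kind of zero: the separated molecules; electronic energy and the gas phase hold for every barrier here; the energies at both levels rest on the geometries optimised at B3LYP-D3(BJ)/def2-SVP; which barrier is the lower is said only for gaps over 1.0 kcal/mol. At B3LYP-D3(BJ)/def2-SVP the calculation gives 3.4 kcal/mol for the (methoxycarbonyl)methyl member and 6.1 kcal/mol for the 2-fluorophenyl member; the (methoxycarbonyl)methyl member's is the lower by 2.7 kcal/mol. The barriers at ωB97M-V/def2-TZVP are 9.2 kcal/mol for the (methoxycarbonyl)methyl member and 10.9 kcal/mol for the 2-fluorophenyl member; the gap is 1.7 kcal/mol, and the lower barrier is the (methoxycarbonyl)methyl member's. Going from B3LYP-D3(BJ)/def2-SVP to ωB97M-V/def2-TZVP, the barrier of the (methoxycarbonyl)methyl member moves by +5.8 kcal/mol, that of the 2-fluorophenyl member by +4.8 kcal/mol; the gap, the 2-fluorophenyl member's barrier less the (methoxycarbonyl)methyl member's, goes from +2.7 kcal/mol to +1.7 kcal/mol: a move of 1.0 kcal/mol. Among 522 counted pairs that 364 reactions of the class form, 5.1 kcal/mol is the median size of a barrier's move and 0.4 kcal/mol that of a gap's; eight of ten gaps move by 0.8 kcal/mol or less; among the 284 pairs with a called gap at B3LYP-D3(BJ)/def2-SVP the order is the same at ωB97M-V/def2-TZVP for 243, the other way round for none and too close to call for 41; this pair is among those counted. With a further pair of the class in view, the gap at ωB97M-V/def2-TZVP is usually found within 0.8 kcal/mol of the gap at B3LYP-D3(BJ)/def2-SVP; against a gap's 0.4 kcal/mol, a barrier's own median move is 5.1 kcal/mol: twice as much or more; what is counted is how the change of level carries through a pair, not the error of either level. This pair's gap moves by 1.0 kcal/mol, beyond the 0.8 kcal/mol that eight of ten keep; the pair's order holds: the (methoxycarbonyl)methyl member has the lower barrier at B3LYP-D3(BJ)/def2-SVP and at ωB97M-V/def2-TZVP.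

How often such an estimate holds was counted on some computed cases of the class; for further cases it may hold less often.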